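The question: for the step `C/[N:2]=[CH:1]/[CH:6]=[C:4](/C1CCC1)[CH3:8]>>C[NH:2]/[CH:1]=[CH:6]\[C:4](C1CCC1)=[CH2:8]`, how high is the barrier, how long are the two bonds to the moving hydrogen at the transition state, and where on the path does that transition state stand?

On seeing the structures, the forecaster pictured a thermal intramolecular hydrogen transfer across a conjugated chain. As drawn, from left to right, this step is a [1,5] sigmatropic shift of hydrogen from a methyl group, cis to the imine carbon and facing the lone pair of nitrogen, to the nitrogen of a 1-azadiene, giving a dienamine. Reading along the chain, C8 is bonded to C4, C4 is doubly bonded to C6, C6 is bonded to C1, and C1 is doubly bonded to N2. C4 also bears the four-membered cyclobutyl ring, and N2 bears a methyl group. H8-C8 breaks and H8-N2 forms in the same step. C8-C4 rises to a double bond and so does C6-C1, while C4-C6 drops to a single bond and so does C1-N2.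

The forecaster reasoned that such hydrogen shifts in all-carbon chains would demand heat. It expected nitrogen at one terminus to lower the barrier because the lone pair should help the cyclic transition state. The forecaster judged the cyclobutyl group a simple alkyl substituent with a small effect on the barrier. From these points the forecaster inferred a figure for the barrier.

For the geometry, the forecaster expected a mildly uphill or near thermoneutral step because an imine carbon-nitrogen double bond should be a little stronger than the enamine arrangement. The hydrogen should stand roughly midway between C8 and N2. The forecaster reasoned that the new bond to nitrogen would be intrinsically shorter than a carbon-hydrogen bond. The two partial bonds should be of similar length, with H8-C8 slightly longer than H8-N2. The forecaster concluded that the transition state would be central.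

Now the calculation. To put a height on the climb, one convention applies: unless something else is named, an energy here is an electronic energy with zero-point energy at ωB97M-V/def2-TZVP on geometries from B3LYP-D3(BJ)/def2-SVP in the gas phase and a barrier is counted from the minimum at the reactant end of the path. One set of structures, the saddle point and the minima on both sides as optimised at B3LYP-D3(BJ)/def2-SVP, gives a barrier in electronic energy with zero-point energy above the minimum at the reactant end of the path in the gas phase of 22.7 kcal/mol at B3LYP-D3(BJ)/def2-SVP, 24.4 kcal/mol at B3LYP-D3(BJ)/def2-TZVP, 28.0 kcal/mol at M06-2X/6-31G(d), 25.9 kcal/mol at ωB97X-D/def2-TZVP and 26.5 kcal/mol at ωB97M-V/def2-TZVP. The blind forecast of 32.0 kcal/mol for the barrier in electronic energy with zero-point energy above the minimum at the reactant end of the path at ωB97M-V/def2-TZVP//B3LYP-D3(BJ)/def2-SVP in the gas phase was 5.5 kcal/mol too high. For the step as a whole the calculation gives a 4.0 kcal/mol reaction energy in electronic energy with zero-point energy between the minima at the two ends of the path at ωB97M-V/def2-TZVP//B3LYP-D3(BJ)/def2-SVP in the gas phase. Continuum media come next. The barrier, counted from the reactant at its lowest located minimum, moves by 0.1 kcal/mol on the way from the gas phase into the SMD (solvation model based on density) continuum model of acetonitrile, at B3LYP-D3(BJ)/def2-SVP, in electronic energy: the two values count as about the same. The barrier, counted from the reactant at its lowest located minimum, moves by 0.1 kcal/mol on the way from the gas phase into the SMD (solvation model based on density) continuum model of toluene, at B3LYP-D3(BJ)/def2-SVP, in electronic energy: the two values count as about the same.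

The geometry of the saddle point comes next, and the structure carries a single imaginary frequency of 1779i cm-1. On the carbon side, the optimised structures have H8-C8 measuring 1.10 Å at the reactant end of the path and H8-C8 measuring 1.41 Å at the transition state. The forecast of 1.38 Å for H8-C8 was 0.03 Å too short, which counts as a hit. On the nitrogen side, the optimised structures have H8-N2 measuring 1.02 Å at the product end of the path and H8-N2 measuring 1.31 Å at the transition state. The forecast of 1.32 Å for H8-N2 was 0.01 Å too long, which counts as a hit.

By bond order is meant the Wiberg bond order in the IAO basis, by charge the IAO charge, at B3LYP-D3(BJ)/def2-SVP. How far have the bonds come? The saddle point has H8-N2 with a bond order of 0.45 at the transition state and H8-C8 with a bond order of 0.44. Of the chain bonds, the same structure has C8-C4 with a bond order of 1.32 and C6-C1 with a bond order of 1.34. The other pair stands as C4-C6 with a bond order of 1.44 and C1-N2 with a bond order of 1.54. Charges at the two points come as H8 with a charge of 0.16 e at the reactant end of the path and H8 with a charge of 0.21 e at the transition state. The carbon end has C8 with a charge of -0.39 e at the reactant end of the path and C8 with a charge of -0.47 e at the transition state. The nitrogen end has N2 with a charge of -0.28 e at the reactant end of the path and N2 with a charge of -0.27 e at the transition state.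

H8-N2 has covered 51% of the way to its product bond order, and H8-C8 has covered 54% of the way to its product bond order. H8-N2 makes up 51% of the stretching of the two forming and breaking bonds in the imaginary mode, and H8-C8 makes up 49% of the stretching of the two forming and breaking bonds in the imaginary mode. On average the two forming and breaking bonds stand at 53% of their change in bond order at the transition state, with a synchronicity of 0.97 at the transition state. H8-C8 and H8-N2 are about equally far along at the transition state, and along the path the bonds change in one stage. As to the look of the transition state, the blind forecast that the transition state would be central holds: the transition state is central.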